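Before any number enters, the common ground has to be pinned down. Both paths start from the same two molecules, `C[C:4]#[N+:6][CH2-:5]` and `C/[CH:1]=[CH:7]/OC(F)(F)F`. The first has a methyl group on C4, N6 between C4 and C5, a formal plus charge on N6 and a formal minus charge on the methylene carbon C5. The second has a double bond between C1 and C7, with a methyl group on C1 and the trifluoromethoxy group on C7. Each drawn product has a five-membered ring with a carbon-nitrogen double bond in it, and in each C7-C1 drops to a single bond.

What, then, separates the two? Only the pairing of the ends can. One path is drawn as `C[C:4]#[N+:6][CH2-:5].C/[CH:1]=[CH:7]/OC(F)(F)F>>C[C:4]1=[N:6][CH2:5][C@H:1](C)[C@H:7]1OC(F)(F)F`. Here C4-C7 forms and C5-C1 forms, and the carbon with the trifluoromethoxy group ends beside C4, the ring carbon with the methyl group. This is the path called trifluoromethoxy-bearing carbon at substituted carbon. The rival is drawn as `C[C:4]#[N+:6][CH2-:5].C/[CH:1]=[CH:7]/OC(F)(F)F>>C[C:4]1=[N:6][CH2:5][C@H:7](OC(F)(F)F)[C@H:1]1C`. Here C4-C1 forms and C5-C7 forms, and the carbon with the trifluoromethoxy group ends beside the methylene carbon C5. This one is called trifluoromethoxy-bearing carbon at unsubstituted carbon.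

Any talk of progress needs a measure, and bond orders are Wiberg bond orders in the IAO basis, at B3LYP-D3(BJ)/def2-SVP. With that fixed, the open questions can be put. How wide is each forming bond at the saddle point? Has one new bond come further than its partner? What barrier does each path have, and does any gap between them carry a verdict?

Start with the distances on the substituted-carbon path, where the calculation finds that C5-C1 at the transition state of the trifluoromethoxy-bearing carbon at substituted carbon path, 2.48 Å, is longer than C4-C7, 2.38 Å. Does a difference in distance mean a difference in progress? A sceptic asks for the second measure as well, and C5-C1 and C4-C7 are about equally far along at the transition state of the trifluoromethoxy-bearing carbon at substituted carbon path.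

The same two questions go to the rival path. There C5-C7 at the transition state of the trifluoromethoxy-bearing carbon at unsubstituted carbon path, 2.51 Å, is longer than C4-C1, 2.36 Å, and at the transition state of the trifluoromethoxy-bearing carbon at unsubstituted carbon path, C4-C1 and C5-C7 are about equally far along.

Where along the reaction do these saddle points stand? The transition state is early in both paths. And how do the two paths compare in bond change at that point? The two paths are about the same in the mean share of their change in bond order that the two forming bonds have made and the synchronicity, all at the transition state.

Now the heights, and first the terms in which they are stated: energies are given in electronic energy at ωB97M-V/def2-TZVP//B3LYP-D3(BJ)/def2-SVP in the gas phase and a barrier is counted from the separated molecules, unless something else is named. Each path has its barrier in the calculation, and the barrier in electronic energy above the separated molecules at ωB97M-V/def2-TZVP//B3LYP-D3(BJ)/def2-SVP in the gas phase on the trifluoromethoxy-bearing carbon at unsubstituted carbon path, 8.4 kcal/mol, and that on the trifluoromethoxy-bearing carbon at substituted carbon path, 8.3 kcal/mol, are about the same. How wide is the gap between them? The barrier in electronic energy above the separated molecules at ωB97M-V/def2-TZVP//B3LYP-D3(BJ)/def2-SVP in the gas phase of the trifluoromethoxy-bearing carbon at substituted carbon path and that of the trifluoromethoxy-bearing carbon at unsubstituted carbon path lie 0.1 kcal/mol apart, which counts as about the same. What verdict can such a pair of barriers bear? The trifluoromethoxy-bearing carbon at substituted carbon path and the trifluoromethoxy-bearing carbon at unsubstituted carbon path lie too close to name a winner.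

Do the products at least tell the paths apart? The reaction energy in electronic energy between the separate, relaxed molecules of the two sides at ωB97M-V/def2-TZVP//B3LYP-D3(BJ)/def2-SVP in the gas phase on the trifluoromethoxy-bearing carbon at unsubstituted carbon path, -79.1 kcal/mol, and that on the trifluoromethoxy-bearing carbon at substituted carbon path, -78.7 kcal/mol, are about the same.

One further pair remains to be checked, from the method that built the geometries. The barrier in electronic energy above the separated molecules at B3LYP-D3(BJ)/def2-SVP in the gas phase on the trifluoromethoxy-bearing carbon at unsubstituted carbon path, 4.6 kcal/mol, and that on the trifluoromethoxy-bearing carbon at substituted carbon path, 4.5 kcal/mol, are about the same.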